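Each reactant in this series is a five-membered cyclic ketone with one double bond in the ring. The labelled cyanomethyl member, `N#CC[C:3]1=[C:2](C(F)(F)F)[CH2:8][C:4](=[O:7])[CH2:6]1`, shows the arrangement that all five share. The carbonyl carbon C4 carries O7 and is flanked by two methylene carbons, C6 and C8. C8 is bonded to C2, which bears a trifluoromethyl group, and C6 is bonded to C3, which bears the group that varies. C2 and C3 are joined by the ring double bond. The two methylene carbons stand in different surroundings as drawn: one is attached to the carbon with the fluorinated group, the other to the carbon with the varied group.

For this member the step is written `N#CC[C:3]1=[C:2](C(F)(F)F)[CH2:8][C:4](=[O:7])[CH2:6]1>>N#CC[C:3]([C:2](C(F)(F)F)=[CH2:8])=[CH2:6].[C-:4]#[O+:7]`. C8-C4 and C6-C4 break, and C4 leaves with O7 as carbon monoxide. C8-C2 rises to a double bond, C3-C6 rises to a double bond, C4-O7 rises to a triple bond, and C2-C3 drops to a single bond. What remains is an open-chain diene, here `C=C(CC#N)C(=C)C(F)(F)F`, with the trifluoromethyl group on one inner carbon and the varied group on the other.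

The variation sits directly on C3, itself one of the atoms whose bonds change. In the cyanomethyl member a methylene carbon links C3 to a cyano group. The 3-methoxyphenyl member, `COc1cccc([C:3]2=[C:2](C(F)(F)F)[CH2:8][C:4](=[O:7])[CH2:6]2)c1`, and the 4-methoxyphenyl member, `COc1ccc([C:3]2=[C:2](C(F)(F)F)[CH2:8][C:4](=[O:7])[CH2:6]2)cc1`, attach a benzene ring directly to C3, with the methoxy group meta and para to the ring carbon that makes this link. The propyl member, `CCC[C:3]1=[C:2](C(F)(F)F)[CH2:8][C:4](=[O:7])[CH2:6]1`, again has a methylene carbon on C3, part of a plain three-carbon chain. The 2-methoxyphenyl member, `COc1ccccc1[C:3]1=[C:2](C(F)(F)F)[CH2:8][C:4](=[O:7])[CH2:6]1`, returns to a benzene ring on C3, with the methoxy group ortho to the linking carbon. As drawn, the five fall into two groups: three with a benzene ring on C3, differing in the place of one methoxy group, and two with a saturated carbon on C3, differing in what that carbon carries.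

A forecaster working from the drawings alone would ask what the group on C3 can do for the diene that is forming. The forecaster reasoned that a group able to stabilise the delocalised pi system of that diene would lower the barrier. It reasoned that an aryl group should extend conjugation into the forming diene. The forecaster expected that a para methoxy group would reinforce this help by pushing electron density into the ring, and that the 4-methoxyphenyl member would have the lowest barrier. The 3-methoxyphenyl group was thought to act as a nearly plain aryl group and should sit a little above that. The forecaster reasoned that the methoxy group of the 2-methoxyphenyl member would force its ring out of the plane of the diene, and that this member would come above the 3-methoxyphenyl member. The propyl member was expected next, since an alkyl group should offer only weak stabilisation. The forecaster expected that the cyanomethyl member would have the highest barrier, since its cyano group should pull density from the forming pi system and the group would offer no conjugation.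

For the numbers that follow, energies are given in electronic energy at ωB97M-V/def2-TZVP//B3LYP-D3(BJ)/def2-SVP in the gas phase, unless something else is named, and a barrier is counted from the reactant at its lowest located minimum. The blind forecast that the barriers would rise in the order the 4-methoxyphenyl member, the 3-methoxyphenyl member, the 2-methoxyphenyl member, the propyl member and the cyanomethyl member does not hold: in rising order of the barrier in electronic energy above the reactant at its lowest located minimum at ωB97M-V/def2-TZVP//B3LYP-D3(BJ)/def2-SVP in the gas phase: the cyanomethyl member, 55.4 kcal/mol; the propyl member, 56.7 kcal/mol, and the 3-methoxyphenyl member, 56.8 kcal/mol, and the 4-methoxyphenyl member, 57.4 kcal/mol, and the 2-methoxyphenyl member, 57.5 kcal/mol, about the same. Across the five members the calculation finds a range of 2.1 kcal/mol between the lowest and the highest value of the barrier in electronic energy above the reactant at its lowest located minimum at ωB97M-V/def2-TZVP//B3LYP-D3(BJ)/def2-SVP in the gas phase in the series.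

The same saddle points also carry a second set of barriers. The cyanomethyl structure has a 53.7 kcal/mol barrier in electronic energy above the reactant at its lowest located minimum at B3LYP-D3(BJ)/def2-SVP in the gas phase for the cyanomethyl member, and beside it stands a 55.9 kcal/mol barrier in electronic energy above the reactant at its lowest located minimum at B3LYP-D3(BJ)/def2-SVP in the gas phase for the 3-methoxyphenyl member. Next come a 56.3 kcal/mol barrier in electronic energy above the reactant at its lowest located minimum at B3LYP-D3(BJ)/def2-SVP in the gas phase for the 4-methoxyphenyl member and a 54.7 kcal/mol barrier in electronic energy above the reactant at its lowest located minimum at B3LYP-D3(BJ)/def2-SVP in the gas phase for the propyl member. The set is complete with a 56.4 kcal/mol barrier in electronic energy above the reactant at its lowest located minimum at B3LYP-D3(BJ)/def2-SVP in the gas phase for the 2-methoxyphenyl member. Over these five values the calculation has a range of 2.7 kcal/mol between the lowest and the highest value of the barrier in electronic energy above the reactant at its lowest located minimum at B3LYP-D3(BJ)/def2-SVP in the gas phase in the series.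

A further quantity to set beside the barriers is the reaction energy, the step from the ring ketone to the separated diene and carbon monoxide. The computed values include a reaction energy for the cyanomethyl member of 25.4 kcal/mol in electronic energy between the separate, relaxed molecules of the two sides at ωB97M-V/def2-TZVP//B3LYP-D3(BJ)/def2-SVP in the gas phase. For the two aryl members taken up at the start there is a reaction energy for the 3-methoxyphenyl member of 26.3 kcal/mol in electronic energy between the separate, relaxed molecules of the two sides at ωB97M-V/def2-TZVP//B3LYP-D3(BJ)/def2-SVP in the gas phase. Its para counterpart has a reaction energy for the 4-methoxyphenyl member of 26.4 kcal/mol in electronic energy between the separate, relaxed molecules of the two sides at ωB97M-V/def2-TZVP//B3LYP-D3(BJ)/def2-SVP in the gas phase. The plain chain comes in with a reaction energy for the propyl member of 27.3 kcal/mol in electronic energy between the separate, relaxed molecules of the two sides at ωB97M-V/def2-TZVP//B3LYP-D3(BJ)/def2-SVP in the gas phase. The remaining ring has a reaction energy for the 2-methoxyphenyl member of 26.5 kcal/mol in electronic energy between the separate, relaxed molecules of the two sides at ωB97M-V/def2-TZVP//B3LYP-D3(BJ)/def2-SVP in the gas phase.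

Now the geometry of the saddle point itself. What distances does C4 keep to its two methylene neighbours there, in each member? C8-C4 at the transition state of the cyanomethyl member, 2.08 Å, is shorter than C6-C4, 2.16 Å. C8-C4 at the transition state of the 3-methoxyphenyl member, 2.13 Å, and C6-C4, 2.12 Å, are about the same. C8-C4 at the transition state of the 4-methoxyphenyl member, 2.13 Å, and C6-C4, 2.12 Å, are about the same. C8-C4 at the transition state of the propyl member, 2.10 Å, is shorter than C6-C4, 2.16 Å. C8-C4 at the transition state of the 2-methoxyphenyl member, 2.10 Å, and C6-C4, 2.13 Å, are about the same.

Bond orders give a second measure of the same two bonds, one that distances cannot supply. Here bond orders are Wiberg bond orders in the IAO basis, at B3LYP-D3(BJ)/def2-SVP. C8-C4 has covered 55% of the way to its product bond order at the transition state of the cyanomethyl member, and C6-C4 has covered 60% of the way to its product bond order. C6-C4 and C8-C4 are about equally far along at the transition state of the cyanomethyl member. C8-C4 has covered 58% of the way to its product bond order at the transition state of the 3-methoxyphenyl member, and C6-C4 has covered 59% of the way to its product bond order. C8-C4 has covered 58% of the way to its product bond order at the transition state of the 4-methoxyphenyl member, and C6-C4 has covered 59% of the way to its product bond order. C8-C4 has covered 57% of the way to its product bond order at the transition state of the propyl member, and C6-C4 has covered 61% of the way to its product bond order. At the transition state of the propyl member, C6-C4 and C8-C4 are about equally far along. C8-C4 has covered 57% of the way to its product bond order at the transition state of the 2-methoxyphenyl member, and C6-C4 has covered 59% of the way to its product bond order. As for the place of the saddle point along the path, the transition state is central in all five members.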